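`COc1cc2c(cc1OC)C[C:2](=[O:4])CC2.[RuH:3]<-1<-2<-3<-4<-56(<-[NH:6](CC[O]6)C)<-[cH]6[cH]5[cH]1[cH]4[cH]3[cH]62`

On both sides of the step the ketone partner keeps its fused frame, a benzene ring bearing methoxy groups joined to a six-membered ring, and N6 keeps its methyl group and its place on Ru3. The step, with a dimethoxy tetralone as the ketone partner, reads: `COc1cc2c(cc1OC)C[C:2](=[O:4])CC2.[RuH:3]<-1<-2<-3<-4<-56(<-[NH:6](CC[O]6)C)<-[cH]6[cH]5[cH]1[cH]4[cH]3[cH]62>>COc1cc2c(cc1OC)C[C@H:2]([OH:4])CC2.[Ru:3]<-1<-2<-3<-4<-56(<-[cH]7[cH]1[cH]5[cH]2[cH]3[cH]74)[O]CC[N:6]6C`. The step is the reduction of a carbonyl group by a ruthenium hydride and the amine bound beside it. What does Ru3 hold before anything moves? At the start Ru3 bears benzene and an amino alkoxide. Coordinates and energies come from the neural network potential OrbMol v2. Nitrogen N6 carries H6 and a carbon chain that ends in the oxygen on Ru3, which completes a five-membered ring with the metal, and Ru3 carries H3 as its hydride. The target is the carbonyl pair C2-O4, and C2 sits in the six-membered ring between methylene groups. As drawn, C2-H3 and O4-H6 form while Ru3-H3 and N6-H6 break. In the drawn end O4 is a hydroxyl group on that ring, and N6 is an amido nitrogen on Ru3.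

The drawing leaves questions open. Do the partners stay together as one complex? How far has each hydrogen travelled at the saddle point, and what line do the moving hydrogens take? Does a stop lie on the way? What does the step cost, and where does the end lie against the start?

The two drawn molecules make up a single complex at the start and at the end. Bond lengths at the start and the end are left out, as too few were checked. Now the transition state, taken bond by bond. For the forming bonds, C2-H3 stands at 1.21 Å at the transition state, and O4-H6 is 1.31 Å at the saddle. For the breaking bonds, Ru3-H3 is 1.90 Å at the transition state, and at the transition state N6-H6 comes to 1.19 Å. Among the bonds that survive, at the transition state O4-C2 stands at 1.33 Å, and Ru3-N6 measures 2.10 Å in the transition state. The angle Ru3-H3-C2 measures 155° at the saddle, and at the transition state the angle N6-H6-O4 comes to 171°. At the transition state the hydride lies nearer to carbon than to the metal but still bridges both, and the proton is on the move. A stop on the way, at an ion pair in which only the hydride has moved, is not ruled out by this method, and it would mean a second saddle point.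

The energies come last. OrbMol v2 was fitted to ωB97M-V/def2-TZVPD, and a small network taught at that level on like steps corrected the electronic energies. Zero-point energy is left out of the electronic energies, while a hydrogen moves in this step. The scale is gas-phase electronic energy, from the starting form. The path passes through a saddle point 13.7 kcal/mol above the start. A single conformer and arrangement of the partners was followed, and a lower one may exist. Counted from the start, the final form is 4.1 kcal/mol higher. The same saddle point stands at 9.6 kcal/mol for the reverse step. The other steps of the cycle were left out.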